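Both sides of this step carry the same atoms, the same bonds, the same piperidine ring and the same configuration at the quaternary ring carbon, and we draw them once: `O=C(NO)[C@]1([CH2:6][N:5]([CH2:3]CC1)[C:2]([O:1]C(C)(C)C)=[O:4])CS(=O)(=O)c1ccc(OCC#CC)cc1`. The step is a turn about the bond from carbon to nitrogen in a carbamate. We find that carbamate on the ring nitrogen N5, with C2 as its carbonyl carbon. C2 holds the carbonyl oxygen O4 and the oxygen O1, and O1 carries a tert-butyl group. N5 holds the ring carbons C3 and C6. Energies and structures come from OrbMol v2, a neural network potential. We walk around the ring from there. C6 leads directly to the quaternary carbon, which bears a hydroxamic acid and a methylene arm ending in an arylsulfonyl group, and the arene carries a butynyloxy group at its para position. C3 leads instead into a run of ring methylene groups. We take C2-N5 as the axis, with the whole tert-butoxycarbonyl group turning on it against the ring.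

Now we write our questions on the board. Which ring carbon faces O4 at each end of the turn? Where do C3 and C6 stand when the carbonyl has gone halfway round? How far does C2-N5 stretch at the top, and does N5 stay planar or pucker? Do C2-O4 and C2-O1 respond? How tall is the climb, and do the two ends lie level?

We start with the placement of the ring carbons. At the outset C6 stands on the side of O4, and at the finish C3 does. At the top both groups on N5 lean toward O4, one on each face of the carbonyl plane. We put numbers on that turn by reading both torsions from O4. At the top the torsion O4-C2-N5-C3 comes to 69°; it is about 175° at the outset and about -10° at the finish. The torsion O4-C2-N5-C6 runs from about 0° at the outset to -68° at the top and to about -170° at the finish.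

Next we go through the carbamate core bond by bond. C2-N5 moves from 1.36 Å through 1.42 Å at the top to 1.36 Å. At the outset the angle sum at N5 is 360°, at the top about 345°, at the finish 356°. C2-O4 is 1.22 Å at the outset, 1.21 Å at the top and 1.21 Å at the finish. C2-O1 passes from 1.34 Å through 1.33 Å at the top to 1.35 Å. OrbMol v2 imitates ωB97M-V in def2-TZVPD.

With the three shapes on the board, we turn to the energies. The zero is the starting minimum, with gas-phase electronic energy. Going from the outset to the top, we climb a 17.8 kcal/mol barrier. The barrier is that of one starting conformer. The end minus the start comes to 0.5 kcal/mol, and the two count as level. Only one of the two paths over the top was followed.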